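`CCOC(=O)/[C:5]([CH:8]=[O:7])=[C:6](\C)[CH3:2]`

The carbon C5 carries an ester group and the aldehyde carbon C8, whose oxygen is O7. C5 is double bonded to C6, and C6 carries two methyl groups. One of these, C2, bears the hydrogen H2. The reaction as drawn is `CCOC(=O)/[C:5]([CH:8]=[O:7])=[C:6](\C)[CH3:2]>>CCOC(=O)/[C:5](=[CH:8]/[OH:7])[C:6](C)=[CH2:2]`. As drawn, from left to right, this step is a [1,5] sigmatropic shift of hydrogen from a methyl group, cis to the carbonyl group, to the oxygen of an enone or enal, giving a dienol. H2 moves from C2 to O7, so H2-C2 breaks and H2-O7 forms. Along the chain, C2-C6 rises to a double bond, C6-C5 drops to a single bond, C5-C8 rises to a double bond and C8-O7 drops to a single bond.

The forecaster reasoned that trading a carbonyl group and a carbon-hydrogen bond for an enol and an oxygen-hydrogen bond would cost energy. The forecaster concluded that the transition state would be late, with the hydrogen well separated from C2 and close to O7. The forecaster argued that a methyl hydrogen would have to bend over a nearly planar conjugated chain and that the alkyl carbon would be a reluctant donor. That reluctance should set the height of the barrier. The forecaster pictured a single pericyclic event with no intermediate, and the path should therefore run in one stage. The forecaster assumed that the pi bonds would relocate in step with the hydrogen. The forecaster thought that the carbon-hydrogen bond would lengthen first, since it would be the weaker one at the transition state.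

To put heights on this path, here the level is B3LYP-D3(BJ)/def2-SVP in the gas phase, energies are told in electronic energy and a barrier is measured from the minimum at the reactant end of the path, save where something else is named. For the progress of the bonds, the bond orders are of Wiberg's kind, in the IAO basis. The bonds to watch are H2-O7 and H2-C2: once 6% of the stretch of the path in which the bonds change lies behind, the electronic energy at B3LYP-D3(BJ)/def2-SVP in the gas phase has come to 8.2 kcal/mol above the minimum at the reactant end of the path; H2-O7 measures 1.85 Å (bond order 0.05), H2-C2 measures 1.10 Å (0.87).

Where does the transition state lie? 47% of the stretch of the path in which the bonds change lies before the transition state. The atom to look at there is again H2: once 47% of the stretch of the path in which the bonds change lies behind, the electronic energy at B3LYP-D3(BJ)/def2-SVP in the gas phase has come to 22.0 kcal/mol above the minimum at the reactant end of the path; H2-O7 measures 1.27 Å (bond order 0.40), H2-C2 measures 1.37 Å (0.45). For the position of the transition state, the blind forecast that the transition state would be late does not hold: judged by how far the bond changes have come at the transition state, 52% on average (under 40% early, over 60% late), the transition state is central; the per cent of the stretch says where it lies on the way, which is another measure.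

Do H2-C2 and H2-O7 change together or one after the other? H2-C2 has made half of its change by 45% of the stretch of the path in which the bonds change, and H2-O7 has made half of its change by 47% of that stretch. At the transition state, H2-C2 and H2-O7 are about equally far along. The blind forecast that H2-C2 would change before H2-O7 along the path stays open: the calculation does not settle it. The forecast that the path would run in one stage holds: the path runs in one stage.

How high is the barrier? The calculation gives a 24.8 kcal/mol barrier in electronic energy above the minimum at the reactant end of the path at ωB97M-V/def2-TZVP//B3LYP-D3(BJ)/def2-SVP in the gas phase, beside a 22.0 kcal/mol barrier in electronic energy above the minimum at the reactant end of the path at B3LYP-D3(BJ)/def2-SVP in the gas phase. The blind forecast of 35.0 kcal/mol for the barrier in electronic energy above the minimum at the reactant end of the path at B3LYP-D3(BJ)/def2-SVP in the gas phase turned out 13.0 kcal/mol too high.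

The path goes on beyond the point at 47% of the stretch of the path in which the bonds change: the energy there is still 16.6 kcal/mol above the minimum at the product end of the path. The calculation finds a reaction energy that comes to 5.4 kcal/mol in electronic energy between the minima at the two ends of the path at B3LYP-D3(BJ)/def2-SVP in the gas phase.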